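The bonds to be made and broken are named by the atom labels of the reaction as drawn, `CC(=O)[C:4]#[N+:1][O-:8].C1COC([C:6]#[N:5])O1>>CC(=O)[c:4]1[n:1][o:8][c:6](C2OCCO2)[n:5]1`. As drawn, from left to right, this step is a 1,3-dipolar cycloaddition of a nitrile oxide to a nitrile. Two bonds form: C4-N5 joins the carbon of the nitrile oxide to the nitrogen of the nitrile, and O8-C6 joins the oxygen of the nitrile oxide to the carbon of the nitrile; no drawn bond breaks. On the left stands acetyl nitrile oxide, `CC(=O)[C:4]#[N+:1][O-:8]`, in which C4 carries the acetyl group and is triply bonded to N1. N1 bears the formal positive charge and is joined to O8, which bears the formal negative charge. Its partner is the dioxolane `[N:5]#[C:6]C1OCCO1`, a five-membered ring of three carbons and two oxygens. The ring carbon between the two oxygens bears one hydrogen and the cyano group, with C6 as the cyano carbon and N5 as the terminal nitrogen. The product `CC(=O)[c:4]1[n:1][o:8][c:6](C2OCCO2)[n:5]1` is an oxadiazole, a five-membered ring running C4, N1, O8, C6, N5. In a drawing with localised bonds, C4-N1 and N5-C6 are double bonds there, each triple in its reactant, and the formal charges on N1 and O8 are gone. C4 bears the acetyl group, and C6 bears the dioxolane ring.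

The comparison is of electronic energies in the gas phase; a reaction energy is the difference between the separate, relaxed molecules of the two sides; both levels are run on one set of geometries, from B3LYP-D3(BJ)/def2-SVP. At B3LYP-D3(BJ)/def2-SVP this step's reaction energy is -56.4 kcal/mol; at ωB97M-V/def2-TZVP it is -61.3 kcal/mol; the shift is -4.9 kcal/mol. Over 66 counted steps of this class, the median shift is -4.7 kcal/mol, with eight of ten between -5.3 kcal/mol and -3.6 kcal/mol; this step, one of those counted, lies inside that span. For a further step in this class, the reaction energy at ωB97M-V/def2-TZVP is estimated as the one at B3LYP-D3(BJ)/def2-SVP less 4.7 kcal/mol, usually to within 1.1 kcal/mol, as far as that span reaches from the median; what the margin covers is the shift's spread among the counted steps, not the error of either level. This step by the rule: -56.4 kcal/mol less 4.7 kcal/mol comes to -61.1 kcal/mol, where ωB97M-V/def2-TZVP gives -61.3 kcal/mol, 0.2 kcal/mol away, inside the margin.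

How often such an estimate holds was counted on some computed cases of the class; for further cases it may hold less often.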